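The reaction under discussion is `CC[C:1]([C+](C(F)(F)F)[CH:4]=[CH2:9])=[CH2:2]>>CC[C:1]1=C(C(F)(F)F)[CH+:4][CH2:9][CH2:2]1`. On the left, the formal positive charge sits on an unlabelled carbon that bears a trifluoromethyl group and is flanked by C4 and C1. C4 carries one hydrogen and is double-bonded to C9, a methylene end. C1 carries an ethyl group and is double-bonded to C2, also a methylene end. The two carbons that must meet therefore have no substituent of their own: the ethyl group stands next to C2, and the trifluoromethyl group stands on the carbon between C1 and C4. On the right stands a five-membered ring made of those five carbons. C9-C2 forms. C9-C4 drops to a single bond, and so does C1-C2. The formal charge is now drawn on C4, and the ring's remaining double bond joins C1 to the carbon with the trifluoromethyl group.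

The step drawn here, read from left to right, is a 4 pi electrocyclic ring closure of a pentadienyl cation.

Throughout this discussion, the charges are IAO charges and the bond orders are of Wiberg's kind, in the IAO basis, at B3LYP-D3(BJ)/def2-SVP. Several questions stay open from the drawing alone. How far apart are C9 and C2 at the saddle point, and how much bond exists between them there? How much of the two drawn double bonds remains at that point? Does charge collect on the two methylene ends as they approach?

The optimised structures show C9-C2 measuring 2.47 Å at the transition state and C9-C2 measuring 1.53 Å at the product end of the path. The new bond has a C9-C2 bond order of 0.27 at the transition state, and C9-C2 has covered 17% of the way to its product bond order. The two drawn double bonds stand at a C9-C4 bond order of 1.51 and a C1-C2 bond order of 1.48. For the charges, the reactant and the saddle point can be set side by side. C9 carries -0.10 e on C9 at the reactant end of the path and -0.12 e on C9 at the transition state. C2 carries -0.14 e on C2 at the reactant end of the path and -0.15 e on C2 at the transition state.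

Where on the path does this structure lie? This is an early transition state. Does the path break into separate stages? The path runs in one stage.

That leaves the energetics: how high is the step, and where does it end? For these numbers, energies are given in free energy (harmonic, 1 atm) at ωB97X-D/def2-SVP//B3LYP-D3(BJ)/def2-SVP in the gas phase, unless something else is named, and a barrier is counted from the reactant at its lowest located minimum. The ring closure needs a barrier in free energy (harmonic, 1 atm) above the reactant at its lowest located minimum at ωB97X-D/def2-SVP//B3LYP-D3(BJ)/def2-SVP in the gas phase that comes to 1.2 kcal/mol. The step then ends with a reaction energy in free energy (harmonic, 1 atm) between the separate, relaxed molecules of the two sides at ωB97X-D/def2-SVP//B3LYP-D3(BJ)/def2-SVP in the gas phase that comes to -42.5 kcal/mol.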